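`CO/[CH:2]=[CH:3]/[CH:1]=[CH:9]/C.O=C[CH:4]=[CH2:6]`

Let us start with the bonds. Two new bonds have to be made: C9-C4 forms and C2-C6 forms. Nothing is broken outright. Read the rest off the drawings with me: C9-C1 drops to a single bond, C3-C2 drops to a single bond, C4-C6 drops to a single bond, and C1-C3 rises to a double bond.

Who are the players? The diene is `CO/[CH:2]=[CH:3]/[CH:1]=[CH:9]/C`, with a methoxy group on C2 and a methyl group on C9. Its partner is `O=C[CH:4]=[CH2:6]`, with the aldehyde group on C4. They join to give `CO[C@@H:2]1[CH:3]=[CH:1][C@H:9](C)[C@@H:4](C=O)[CH2:6]1`, a cyclohexene as drawn.

What does the saddle point look like? In the calculation the reacting atoms form a ring of six atoms there, the approach is exo, and the diene is s-cis. The saddle point and the minima on both sides were optimised at B3LYP-D3(BJ)/def2-SVP; every other level you will hear about is a single point on those geometries.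

Now you need a convention, and here it is: energies are given in electronic energy at B3LYP-D3(BJ)/def2-SVP in the gas phase, unless something else is named, and a barrier is counted from the separated molecules. How high is the barrier at the level of the geometries? The calculation gives an 11.7 kcal/mol barrier in electronic energy above the separated molecules at B3LYP-D3(BJ)/def2-SVP in the gas phase. And where does the product lie? You get a reaction energy in electronic energy between the separate, relaxed molecules of the two sides at B3LYP-D3(BJ)/def2-SVP in the gas phase that comes to -37.2 kcal/mol.

What does the number look like at the other levels? Take the basis set to begin with, and keep everything else. On those geometries the step shows a 15.7 kcal/mol barrier in electronic energy above the separated molecules at B3LYP-D3(BJ)/def2-TZVP//B3LYP-D3(BJ)/def2-SVP in the gas phase. As for the shift, set against B3LYP-D3(BJ)/def2-SVP, B3LYP-D3(BJ)/def2-TZVP//B3LYP-D3(BJ)/def2-SVP raises the barrier, counted from the separated molecules, by 4.0 kcal/mol, both in electronic energy in the gas phase.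

Next, go back to the starting basis set and change the other part of the name. Computed this way, the step has a 9.5 kcal/mol barrier in electronic energy above the separated molecules at PBE0-D3(BJ)/def2-SVP//B3LYP-D3(BJ)/def2-SVP in the gas phase. In terms of the shift, set against B3LYP-D3(BJ)/def2-SVP, PBE0-D3(BJ)/def2-SVP//B3LYP-D3(BJ)/def2-SVP lowers the barrier, counted from the separated molecules, by 2.1 kcal/mol, both in electronic energy in the gas phase.

Two levels remain, and both names differ from the starting one in both parts. One of them finds a 17.5 kcal/mol barrier in electronic energy above the separated molecules at ωB97X-D/6-311+G(d,p)//B3LYP-D3(BJ)/def2-SVP in the gas phase. Here set against B3LYP-D3(BJ)/def2-SVP, ωB97X-D/6-311+G(d,p)//B3LYP-D3(BJ)/def2-SVP raises the barrier, counted from the separated molecules, by 5.8 kcal/mol, both in electronic energy in the gas phase.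

And the remaining one? It returns an 18.4 kcal/mol barrier in electronic energy above the separated molecules at ωB97M-V/def2-TZVP//B3LYP-D3(BJ)/def2-SVP in the gas phase. For this level, set against B3LYP-D3(BJ)/def2-SVP, ωB97M-V/def2-TZVP//B3LYP-D3(BJ)/def2-SVP raises the barrier, counted from the separated molecules, by 6.7 kcal/mol, both in electronic energy in the gas phase.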